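Question: for the step `C[C:7](=O)[OH:8].C=[CH:2]C>>C=[C:2](C)[C:7](C)=O.[OH2:8]`, how high is the barrier, and what does the transition state look like?

The forecaster's first thought on seeing the structures was that the four reacting atoms would have to close into a small ring, and that such an arrangement should be costly. The forecaster reasoned that the orbitals involved could not line up well in a ring of that size. It reasoned further that the hydrogen to be moved sits on a trigonal carbon and should therefore be tightly bound. The forecaster judged the hydroxyl oxygen to be only a moderate base without a medium around it, and it thought the acyl carbon a weak electrophile since its own hydroxyl group would donate into it. The methyl group on the alkene carbon was expected to give some electron density, but the forecaster thought that its net help would be small. With nothing at hand to support separated charges, the forecaster expected a covalent transition state. The forecaster argued that the bonds made and the bonds given up would be of like strength, so the saddle point should lie near the midpoint of the path. The hydrogen was expected to be roughly shared between its carbon and the oxygen.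

Now the calculation, beginning with the structures as drawn. To fix the names, partner A is `C=[CH:2]C`, which bears C2 and H2, and partner B is `C[C:7](=O)[OH:8]`, which bears C7 and O8. C7-C2 forms and O8-H2 forms, while C2-H2 breaks and C7-O8 breaks. The reacting atoms make a ring of four atoms at the transition state, and water leaves.

The hydrogen comes up next in the answer. In the optimised structures the bond that gives it up appears as C2-H2 at 1.10 Å at the reactant end of the path and as C2-H2 at 1.36 Å at the transition state. On this length, the forecast of 1.38 Å for C2-H2 came out 0.02 Å too long, which counts as a hit. The bond that receives the hydrogen is found as O8-H2 at 1.25 Å, to be set beside O8-H2 at 0.97 Å at the product end of the path. The blind forecast of 1.28 Å for O8-H2 at the transition state came out 0.03 Å too long, which counts as a hit. The two bonds at the acyl carbon complete the ring: the saddle point has C7-C2 at 1.99 Å and C7-O8 at 1.76 Å. The motion across the saddle point is characterised by a single imaginary frequency of 1523i cm-1. Within that mode, C2-H2 makes up 51% of the stretching of the four forming and breaking bonds in the imaginary mode, and O8-H2 makes up 47% of the stretching of the four forming and breaking bonds in the imaginary mode.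

How far have the bonds come? A convention is needed here: the bond orders are of Wiberg's kind, in the IAO basis and the charges are IAO charges. Bond by bond, C2-H2 has covered 58% of the way to its product bond order at the transition state, and C7-O8 has covered 54% of the way to its product bond order. For the two new bonds, C7-C2 has covered 41% of the way to its product bond order, and O8-H2 has covered 43% of the way to its product bond order. Over the whole ring, the four forming and breaking bonds have made 49% of their change in bond order on average. The calculation also assigns a synchronicity of 0.90 at the transition state. As to where the saddle point lies on the path, the blind forecast that the transition state would be central holds: the transition state is central.

What remains is the energy. For everything below, the level is B3LYP-D3(BJ)/def2-SVP in the gas phase and the energies are given in electronic energy, unless something else is named; a barrier is counted from the complex of the two partners. The cost of bending each molecule into its shape at the saddle point can be stated separately, and the electronic distortion energy of partner B at B3LYP-D3(BJ)/def2-SVP in the gas phase, 45.1 kcal/mol, is larger than that of partner A, 25.5 kcal/mol. Against these costs stands an electronic interaction energy of -2.1 kcal/mol between the two distorted partners at the transition state at B3LYP-D3(BJ)/def2-SVP in the gas phase. The two ends of the path are separated by a reaction energy of 9.6 kcal/mol in electronic energy between the minima at the two ends of the path at B3LYP-D3(BJ)/def2-SVP in the gas phase. With a larger basis on the same geometries, one functional yields a barrier in electronic energy above the complex of the two partners at M06-2X/def2-TZVP//B3LYP-D3(BJ)/def2-SVP in the gas phase that comes to 77.2 kcal/mol. A second one yields a barrier in electronic energy above the complex of the two partners at ωB97M-V/def2-TZVP//B3LYP-D3(BJ)/def2-SVP in the gas phase that comes to 76.9 kcal/mol. At the level of the geometries themselves the climb is a barrier in electronic energy above the complex of the two partners at B3LYP-D3(BJ)/def2-SVP in the gas phase that comes to 73.2 kcal/mol. Set against that number, the blind forecast of 68.0 kcal/mol for the barrier in electronic energy above the complex of the two partners at B3LYP-D3(BJ)/def2-SVP in the gas phase came out 5.2 kcal/mol too low.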